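Before any energy is quoted, what do the drawn structures say? The diene `C[C:3]1=[CH:4][CH:2]=[CH:7]C1` is a five-membered carbon ring with a methyl group on C3; its other diene terminus, C7, bears only hydrogen, and a ring methylene joins C3 and C7. The alkene `COC(=O)[CH:6]=[CH2:5]` carries a methyl ester group on C6, while C5 is an unsubstituted methylene end. The product `COC(=O)[C@@H:6]1[C@@:3]2(C)C[C@H:7]([CH:2]=[CH:4]2)[CH2:5]1` tells which atoms meet. C3-C6 forms, joining the methyl-bearing carbon to the ester-bearing carbon. C7-C5 forms, joining the two unsubstituted ends. C3-C4 drops to a single bond, C2-C7 drops to a single bond, and C6-C5 drops to a single bond. C4-C2 rises to a double bond. At the saddle point the reacting atoms form a ring of six atoms, the approach is endo, and the ester-bearing alkene is s-cis.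

What has to be known before a barrier can be quoted? The level at which the structures were found. The saddle point and the minima on both sides were optimised at B3LYP-D3(BJ)/def2-SVP in the gas phase; every other level is a single point on those geometries. A convention is needed as well: what follows is electronic energy at B3LYP-D3(BJ)/def2-SVP in the gas phase wherever nothing else is named, with each barrier counted from the separated molecules.

How firmly does the barrier of this step hang on the level that is named beside it? Which way does each change of level take it, and by how much? Start with the plain level of the same family: set against B3LYP-D3(BJ)/def2-SVP, B3LYP/6-31G(d)//B3LYP-D3(BJ)/def2-SVP raises the barrier, counted from the separated molecules, by 10.6 kcal/mol, both in electronic energy in the gas phase. Then the next hybrid on the geometry's own basis set: set against B3LYP-D3(BJ)/def2-SVP, PBE0-D3(BJ)/def2-SVP//B3LYP-D3(BJ)/def2-SVP lowers the barrier, counted from the separated molecules, by 2.4 kcal/mol, both in electronic energy in the gas phase. For the third family there are two basis sets to ask about. With the one, set against B3LYP-D3(BJ)/def2-SVP, M06-2X/6-31G(d)//B3LYP-D3(BJ)/def2-SVP raises the barrier, counted from the separated molecules, by 2.1 kcal/mol, both in electronic energy in the gas phase. With the other, set against B3LYP-D3(BJ)/def2-SVP, M06-2X/6-311+G(d,p)//B3LYP-D3(BJ)/def2-SVP raises the barrier, counted from the separated molecules, by 3.6 kcal/mol, both in electronic energy in the gas phase. One level remains, and there set against B3LYP-D3(BJ)/def2-SVP, ωB97M-V/def2-TZVP//B3LYP-D3(BJ)/def2-SVP raises the barrier, counted from the separated molecules, by 6.0 kcal/mol, both in electronic energy in the gas phase.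

What are the barriers themselves? The geometry's own level yields a 5.4 kcal/mol barrier in electronic energy above the separated molecules at B3LYP-D3(BJ)/def2-SVP in the gas phase. The first single point returns a 16.0 kcal/mol barrier in electronic energy above the separated molecules at B3LYP/6-31G(d)//B3LYP-D3(BJ)/def2-SVP in the gas phase. Next stands a 3.0 kcal/mol barrier in electronic energy above the separated molecules at PBE0-D3(BJ)/def2-SVP//B3LYP-D3(BJ)/def2-SVP in the gas phase. The third family has a 7.5 kcal/mol barrier in electronic energy above the separated molecules at M06-2X/6-31G(d)//B3LYP-D3(BJ)/def2-SVP in the gas phase. Its second basis set brings a 9.0 kcal/mol barrier in electronic energy above the separated molecules at M06-2X/6-311+G(d,p)//B3LYP-D3(BJ)/def2-SVP in the gas phase. The remaining level comes out with an 11.4 kcal/mol barrier in electronic energy above the separated molecules at ωB97M-V/def2-TZVP//B3LYP-D3(BJ)/def2-SVP in the gas phase.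

And how does the product stand against the separated reactants, level by level? The optimisation level has a reaction energy of -27.8 kcal/mol in electronic energy between the separate, relaxed molecules of the two sides at B3LYP-D3(BJ)/def2-SVP in the gas phase. In the same order as above there is then a reaction energy of -18.0 kcal/mol in electronic energy between the separate, relaxed molecules of the two sides at B3LYP/6-31G(d)//B3LYP-D3(BJ)/def2-SVP in the gas phase. After it stands a reaction energy of -37.5 kcal/mol in electronic energy between the separate, relaxed molecules of the two sides at PBE0-D3(BJ)/def2-SVP//B3LYP-D3(BJ)/def2-SVP in the gas phase. The two basis sets of the third family bring a reaction energy of -33.3 kcal/mol in electronic energy between the separate, relaxed molecules of the two sides at M06-2X/6-31G(d)//B3LYP-D3(BJ)/def2-SVP in the gas phase and a reaction energy of -29.5 kcal/mol in electronic energy between the separate, relaxed molecules of the two sides at M06-2X/6-311+G(d,p)//B3LYP-D3(BJ)/def2-SVP in the gas phase. The series closes with a reaction energy of -30.1 kcal/mol in electronic energy between the separate, relaxed molecules of the two sides at ωB97M-V/def2-TZVP//B3LYP-D3(BJ)/def2-SVP in the gas phase.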